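Look at the step as drawn, and read the groups off it: `COC(=O)[C:7]1=[CH:5][C@H:2]2[C@H](F)C[C@@H:6]1[O:8][C:4]2=O>>COC(=O)[C:7]1=[CH:6]C[C@@H](F)[CH:2]=[CH:5]1.O=[C:4]=[O:8]`. What stands on the reacting atoms? C4 is a carbonyl carbon, bonded to O8 and to C2, and O8 links it to C6. C4 and O8 make up a lactone bridge between C2 and C6. C7 carries the ester group and is joined to C6. C5 is the ring carbon doubly bonded to C7, and it is joined to C2. The carbon bearing the fluorine stands next to C2, and a methylene carbon connects it to C6.

Which bonds change? C2-C4 breaks and C6-O8 breaks, and C4 leaves with O8 as carbon dioxide. O8-C4 rises to a double bond. C2-C5 rises to a double bond, C7-C6 rises to a double bond, and C5-C7 drops to a single bond. What remains is a six-membered ring with two double bonds, still carrying the ester group and the fluorine. The step drawn here, read from left to right, is a retro-Diels-Alder loss of carbon dioxide from the bicyclic adduct of a 2-pyrone and an alkene.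

The saddle point and the minima on both sides were optimised at B3LYP-D3(BJ)/def2-SVP, and every other level you meet here is a single point on those geometries. How high is the barrier on this one saddle point? How far does the number differ from level to level? And what of the reaction energy? One convention comes now: unless something else is named, barriers are counted from the reactant at its lowest located minimum and given in electronic energy, in the gas phase, at B3LYP-D3(BJ)/def2-SVP.

You start with a 31.4 kcal/mol barrier above the reactant at its lowest located minimum, in electronic energy at B3LYP-D3(BJ)/def2-SVP in the gas phase. Swap the basis set, and you have a 30.9 kcal/mol barrier above the reactant at its lowest located minimum, in electronic energy at B3LYP-D3(BJ)/6-31G(d)//B3LYP-D3(BJ)/def2-SVP in the gas phase. Now for the two single points with other functionals: the calculation gives a 37.9 kcal/mol barrier above the reactant at its lowest located minimum, in electronic energy at ωB97M-V/def2-TZVP//B3LYP-D3(BJ)/def2-SVP in the gas phase. The remaining one comes to a 36.0 kcal/mol barrier above the reactant at its lowest located minimum, in electronic energy at ωB97X-D/6-311+G(d,p)//B3LYP-D3(BJ)/def2-SVP in the gas phase.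

Now the reaction energies. At the end of the path you have a -3.7 kcal/mol reaction energy between the separate, relaxed molecules of the two sides, in electronic energy at B3LYP-D3(BJ)/def2-SVP in the gas phase. The swapped basis set brings a -2.3 kcal/mol reaction energy between the separate, relaxed molecules of the two sides, in electronic energy at B3LYP-D3(BJ)/6-31G(d)//B3LYP-D3(BJ)/def2-SVP in the gas phase. The next single point gives a -3.3 kcal/mol reaction energy between the separate, relaxed molecules of the two sides, in electronic energy at ωB97M-V/def2-TZVP//B3LYP-D3(BJ)/def2-SVP in the gas phase. The remaining one comes to a -6.4 kcal/mol reaction energy between the separate, relaxed molecules of the two sides, in electronic energy at ωB97X-D/6-311+G(d,p)//B3LYP-D3(BJ)/def2-SVP in the gas phase.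

What is each shift against the geometry's own level? Take the same order as before. From B3LYP-D3(BJ)/def2-SVP to B3LYP-D3(BJ)/6-31G(d)//B3LYP-D3(BJ)/def2-SVP the barrier, counted from the reactant at its lowest located minimum, moves by 0.5 kcal/mol: the two values count as about the same; both barriers are in electronic energy in the gas phase. Next in line, from B3LYP-D3(BJ)/def2-SVP to ωB97M-V/def2-TZVP//B3LYP-D3(BJ)/def2-SVP the barrier, counted from the reactant at its lowest located minimum, rises by 6.5 kcal/mol; both barriers are in electronic energy in the gas phase. And for the remaining single point, from B3LYP-D3(BJ)/def2-SVP to ωB97X-D/6-311+G(d,p)//B3LYP-D3(BJ)/def2-SVP the barrier, counted from the reactant at its lowest located minimum, rises by 4.6 kcal/mol; both barriers are in electronic energy in the gas phase.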